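On seeing `Cc1cocn1` set beside `C[C@@H]1[C-]=[O+]C=N1`, the forecaster thought of a hydrogen shift between two neighbouring ring carbons, taken in its costly direction. The labelled reaction is `C[c:7]1nc[o:3][cH:4]1>>C[C@H:7]1N=C[O+:3]=[C-:4]1`. As drawn, H4 starts on C4, the ring carbon bonded to the oxygen O3, and ends on C7, the ring carbon that bears the methyl group and is bonded to the ring nitrogen. C4-H4 breaks and C7-H4 forms, and the three atoms H4, C4 and C7 make up the small ring of the transition state. In the product C7 carries four single bonds, while C4 is drawn with a negative formal charge next to a positively charged O3.

The forecaster reasoned that the delocalised five-membered ring would be destroyed by the shift. It reasoned that C4 would be left as a carbene carbon, relieved only by lone-pair donation from the adjacent oxygen. A single oxygen neighbour was expected to help the carbene only somewhat, and the nitrogen was expected to give no help since it is attached to C7. The methyl group was thought to do little for the new saturated centre. The forecaster argued that the return of such a carbene to the ring should carry a barrier of its own, and that the forward step would add the whole cost of making the product on top of it. On the geometry, the forecaster pictured a hydrogen bridging the two carbons and expected it to stand closer to C7 than to C4. A transition state resembling the product should go with so costly a step, in the forecaster's view.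

The geometry comes before the energy. At the start, the calculation gives C4-H4 measuring 1.09 Å at the reactant end of the path, and at the other end it gives C7-H4 measuring 1.11 Å at the product end of the path. Between them lies a saddle point with a single imaginary frequency of 874i cm-1, and the path has a single stage. The bridging hydrogen is found at 1.25 Å for C7-H4 and 1.41 Å for C4-H4 at the transition state. For what the electrons do, a convention is needed: the charges are IAO charges and the bond orders are of Wiberg's kind, in the IAO basis, at B3LYP-D3(BJ)/def2-SVP. With it, the calculation gives a bond order of 0.53 for C7-H4 at the transition state and a bond order of 0.36 for C4-H4. In terms of progress, C7-H4 has covered 60% of the way to its product bond order, and C4-H4 has covered 64% of the way to its product bond order. The ring bonds next to the migrating hydrogen respond as well, the calculation giving a bond order of 1.24 for C7-C4 and a bond order of 1.14 for C4-O3. The charge on the carbon that gives up the hydrogen goes from C4 with a charge of -0.03 e at the reactant end of the path to C4 with a charge of -0.14 e at the transition state. The motion along the reaction coordinate is shared unevenly between the two bonds to hydrogen: C4-H4 makes up 70% of the stretching of the two forming and breaking bonds in the imaginary mode.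

Now the question of height can be put. For the energies, what follows is electronic energy at ωB97M-V/def2-TZVP on geometries from B3LYP-D3(BJ)/def2-SVP in the gas phase wherever nothing else is named, with each barrier counted from the minimum at the reactant end of the path. The calculation gives a barrier of 65.3 kcal/mol in electronic energy above the minimum at the reactant end of the path at ωB97M-V/def2-TZVP//B3LYP-D3(BJ)/def2-SVP in the gas phase. For the step as a whole it gives a reaction energy of 56.5 kcal/mol in electronic energy between the minima at the two ends of the path at ωB97M-V/def2-TZVP//B3LYP-D3(BJ)/def2-SVP in the gas phase.

The guesses can now be taken one by one. On the height of the saddle point, the blind forecast of 72.0 kcal/mol for the barrier in electronic energy above the minimum at the reactant end of the path at ωB97M-V/def2-TZVP//B3LYP-D3(BJ)/def2-SVP in the gas phase came out 6.7 kcal/mol too high. On its place along the path, the blind forecast that the transition state would be late holds: the transition state is late. For the bond being made, the blind forecast of 1.27 Å for C7-H4 at the transition state came out 0.02 Å too long, which counts as a hit. For the bond being given up, the forecast of 1.42 Å for C4-H4 came out 0.01 Å too long, which counts as a hit.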